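Look with me at this step: `C[C:5](=[NH:1])[O:9][CH2:4]/[CH:6]=[CH:3]/c1cccc(C#N)c1>>C[C:5]([NH:1][C@H:3](c1cccc(C#N)c1)[CH:6]=[CH2:4])=[O:9]`. What sits on the reacting atoms? C5 carries a methyl group, is doubly bonded to N1 and singly bonded to O9. N1 bears one hydrogen. O9 leads to the methylene carbon C4, and C4 is joined to C6. C6 is doubly bonded to C3, which carries an aryl ring with a cyano group in the meta position.

As drawn, from left to right, this step is a [3,3]-sigmatropic rearrangement of an allylic imidate to an amide (the Overman type).

Which bonds change? N1-C3 forms and O9-C4 breaks. C5-O9 rises to a double bond and N1-C5 drops to a single bond. C4-C6 rises to a double bond and C6-C3 drops to a single bond. At the saddle point the reacting atoms form a ring of six atoms, in a chair.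

How high should the climb be? The forecaster reasoned that with no catalyst the barrier would be that of a purely thermal process. The forecaster argued that the meta cyano group would nudge the barrier upward. And the energy of the product? The forecaster expected the amide to be substantially more stable than the imidate. The forecaster reasoned that the carbonyl would be stronger and that the nitrogen lone pair would delocalize well into it. The forecaster judged that losing the conjugation of the alkene with the aryl ring would cost something but that the amide gain would outweigh it.

Unless something else is named, barriers are counted from the reactant at its lowest located minimum and given in electronic energy, in the gas phase, at ωB97M-V/def2-TZVP//B3LYP-D3(BJ)/def2-SVP. Start from the bare electronic energy, where the calculation gives a 41.5 kcal/mol barrier in electronic energy above the reactant at its lowest located minimum at ωB97M-V/def2-TZVP//B3LYP-D3(BJ)/def2-SVP in the gas phase. The blind forecast of 30.0 kcal/mol for the barrier in electronic energy above the reactant at its lowest located minimum at ωB97M-V/def2-TZVP//B3LYP-D3(BJ)/def2-SVP in the gas phase proved 11.5 kcal/mol too low.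

What does zero-point energy do? The saddle point stands at a 39.6 kcal/mol barrier in electronic energy with zero-point energy above the reactant at its lowest located minimum at ωB97M-V/def2-TZVP//B3LYP-D3(BJ)/def2-SVP in the gas phase. And enthalpy? Here you find a 39.3 kcal/mol barrier in enthalpy above the reactant at its lowest located minimum at ωB97M-V/def2-TZVP//B3LYP-D3(BJ)/def2-SVP in the gas phase. Free energy brings a 40.5 kcal/mol barrier in free energy (harmonic, 1 atm) above the reactant at its lowest located minimum at ωB97M-V/def2-TZVP//B3LYP-D3(BJ)/def2-SVP in the gas phase.

The treatment of low modes after Grimme gives each vibration an entropy between that of a harmonic oscillator and that of a free rotor, closer to the rotor the softer the vibration, while zero-point energy and enthalpy stay harmonic. With that treatment you get a 40.2 kcal/mol barrier in free energy (low modes after Grimme, 1 atm) above the reactant at its lowest located minimum at ωB97M-V/def2-TZVP//B3LYP-D3(BJ)/def2-SVP in the gas phase. What about the standard state? The change brings a 40.5 kcal/mol barrier in free energy (harmonic, 1 M) above the reactant at its lowest located minimum at ωB97M-V/def2-TZVP//B3LYP-D3(BJ)/def2-SVP in the gas phase. Beside it stands a 40.2 kcal/mol barrier in free energy (low modes after Grimme, 1 M) above the reactant at its lowest located minimum at ωB97M-V/def2-TZVP//B3LYP-D3(BJ)/def2-SVP in the gas phase.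

Where does the step lead? The path shows a reaction energy of -11.7 kcal/mol in electronic energy between the minima at the two ends of the path at B3LYP-D3(BJ)/def2-SVP in the gas phase. It ends with a reaction energy of -10.8 kcal/mol in electronic energy between the minima at the two ends of the path at ωB97M-V/def2-TZVP//B3LYP-D3(BJ)/def2-SVP in the gas phase. The step has a reaction energy of -14.0 kcal/mol in electronic energy between the reactant and the product, each at its lowest located minimum at ωB97M-V/def2-TZVP//B3LYP-D3(BJ)/def2-SVP in the gas phase. The blind forecast of -14.0 kcal/mol for the reaction energy in electronic energy between the reactant and the product, each at its lowest located minimum at ωB97M-V/def2-TZVP//B3LYP-D3(BJ)/def2-SVP in the gas phase proved exactly right, which counts as a hit.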